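Draw the two open chains side by side, `N/[CH:6]=[CH:7]/[C:3](N)=[O:1]` and `C/[CH:6]=[CH:7]/[C:3](N)=[O:1]`. Each has an amide group on C3, with its carbonyl oxygen O1, and a double bond running from C7 to C6. The one difference is the group on C6: an amino group in the amino member, a methyl group in the methyl member. In the step, O1 swings round onto C6 and C6-O1 forms. C7-C6 drops to a single bond, C3-C7 rises to a double bond and C3-O1 drops to a single bond. The drawn products, `NC1=C[C@@H](N)O1` and `C[C@@H]1C=C(N)O1`, each hold a ring of four atoms. The varied group stands right on an atom that gains a new bond.

The forecaster reasoned that O1 would act as the nucleophilic end and C6 as the electrophilic end. It argued that the amino group would push its lone pair through the double bond onto the carbonyl. That push should put negative charge on O1 and positive character on C6. The forecaster expected the methyl group to give weak donation and to leave C6 essentially nonpolar. It expected the amino member to close with the lower barrier, and it guessed a size for the gap.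

Energies are given in electronic energy at ωB97M-V/def2-TZVP//B3LYP-D3(BJ)/def2-SVP in the gas phase, unless something else is named, and a barrier is counted from the minimum at the reactant end of the path. On the direction of the effect, the blind forecast that the amino member would have the lower barrier holds: the barrier in electronic energy above the minimum at the reactant end of the path at ωB97M-V/def2-TZVP//B3LYP-D3(BJ)/def2-SVP in the gas phase for the methyl member, 56.2 kcal/mol, is higher than that for the amino member, 41.4 kcal/mol. The blind forecast of 5.0 kcal/mol for the gap by which the amino member would lie below the other, both barriers taken in electronic energy above the minimum at the reactant end of the path at ωB97M-V/def2-TZVP//B3LYP-D3(BJ)/def2-SVP in the gas phase, came out 9.8 kcal/mol too small. Side by side, the barrier in electronic energy above the minimum at the reactant end of the path at ωB97M-V/def2-TZVP//B3LYP-D3(BJ)/def2-SVP in the gas phase of the amino member lies 14.8 kcal/mol below that of the methyl member.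

Now to the transition states, starting with the new bond at the carbon that carries the change. How far has it come? By bond order is meant the Wiberg bond order in the IAO basis, at B3LYP-D3(BJ)/def2-SVP. The share of its change in bond order that C6-O1 has made at the transition state of the methyl member, 56%, is smaller than that at the transition state of the amino member, 62%. For the position of each saddle point along the path, the transition state of the amino member is late, and the transition state of the methyl member is central.

Next, the far end of the step, where the rings stand closed: the reaction energy in electronic energy between the minima at the two ends of the path at ωB97M-V/def2-TZVP//B3LYP-D3(BJ)/def2-SVP in the gas phase for the methyl member, 36.3 kcal/mol, and that for the amino member, 37.0 kcal/mol, are about the same.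

A second pair of barriers closes the comparison. The amino member shows a barrier of 44.2 kcal/mol in electronic energy above the minimum at the reactant end of the path at B3LYP-D3(BJ)/def2-SVP in the gas phase for the amino member. The methyl member comes to a barrier of 57.7 kcal/mol in electronic energy above the minimum at the reactant end of the path at B3LYP-D3(BJ)/def2-SVP in the gas phase for the methyl member.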